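Here is the step I have to read: `CC(=O)OC[C:8]1=[C:3](F)[C:10](=[O:6])[C:7](=[O:4])[O:1]1>>CC(=O)OC[C:8]([C:3](F)=[C:10]=[O:6])=[O:1].[C-:7]#[O+:4]`. The forecaster thought of one ring carbon leaving with its own oxygen. As drawn, from left to right, this step is a loss of carbon monoxide from a furan-2,3-dione to an alpha-oxoketene.

I read the drawing now. The reactant holds a five-membered ring. C7 sits in that ring between O1 and C10, and it carries O4. O1-C7 breaks. C7-C10 breaks. C7 and O4 leave together as carbon monoxide. O1-C8 rises to a double bond. C3-C8 drops to a single bond. C10-C3 rises to a double bond. C7-O4 rises to a triple bond. The fluorine stays on C3, and the side chain with the ester group stays on C8.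

Now the height of the climb, as the forecaster saw it. The forecaster reasoned that both bonds to C7 would break in one uneven motion. It expected carbon monoxide to be a very stable thing to make. Two adjacent carbonyls in one ring should be a poor arrangement of dipoles, and their release should help. Against that, the forecaster argued that the ring would give up its ester stabilisation. It also thought that building a ketene would cost energy. The forecaster judged that the fluorine would raise the barrier slightly. It weighed these terms and settled on one figure for the barrier.

Next the geometry. The forecaster reasoned that C7-C10 would be the weaker bond, since it joins two carbonyl carbons. It expected that bond to have stretched further at the saddle point. O1-C7 was thought to lag, since its ester character would go only late. The forecaster judged the step to be only mildly endothermic. With both bonds partly broken, the transition state should lie midway, central in its look.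

I have the expectations down. I turn to the calculation and take the energy first.

Unless something else is named, an energy here is an electronic energy at ωB97M-V/def2-TZVP on geometries from B3LYP-D3(BJ)/def2-SVP in the gas phase and a barrier is counted from the reactant at its lowest located minimum. In the calculation, on the geometries optimised at B3LYP-D3(BJ)/def2-SVP, the saddle point's and those of the minima on both sides, the barrier in electronic energy above the reactant at its lowest located minimum in the gas phase comes to 28.4 kcal/mol at B3LYP-D3(BJ)/def2-SVP, 27.1 kcal/mol at B3LYP/6-31G(d), 30.1 kcal/mol at M06-2X/6-31G(d), 28.8 kcal/mol at M06-2X/def2-TZVP and 28.1 kcal/mol at ωB97M-V/def2-TZVP. The blind forecast of 31.0 kcal/mol for the barrier in electronic energy above the reactant at its lowest located minimum at ωB97M-V/def2-TZVP//B3LYP-D3(BJ)/def2-SVP in the gas phase was 2.9 kcal/mol too high.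

I note the whole step next. The two sides are separated by a reaction energy of 19.8 kcal/mol at ωB97M-V/def2-TZVP//B3LYP-D3(BJ)/def2-SVP in the gas phase, in electronic energy, between the separate, relaxed molecules of the two sides.

One more check on the climb, this time on the medium. At B3LYP-D3(BJ)/def2-SVP, in electronic energy, the SMD (solvation model based on density) continuum model of toluene in place of the gas phase raises the barrier, counted from the reactant at its lowest located minimum, by 2.8 kcal/mol. At B3LYP-D3(BJ)/def2-SVP, in electronic energy, the SMD (solvation model based on density) continuum model of acetonitrile in place of the gas phase raises the barrier, counted from the reactant at its lowest located minimum, by 4.7 kcal/mol.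

Now I go to the geometry, one bond at a time. The ring starts with O1-C7 measuring 1.39 Å at the reactant end of the path. The optimised saddle point has O1-C7 measuring 2.20 Å at the transition state. The forecast of 1.80 Å for O1-C7 was 0.40 Å too short.

The other ring bond comes next. The ring starts with C7-C10 measuring 1.56 Å at the reactant end of the path. The saddle point has C7-C10 measuring 2.13 Å at the transition state. The forecast of 2.05 Å for C7-C10 was 0.08 Å too short, which counts as a hit.

Lengths are done, so I look at the bonding itself. Bond orders are Wiberg bond orders in the IAO basis and charges are IAO charges, at B3LYP-D3(BJ)/def2-SVP. The two breaking bonds show O1-C7 with a bond order of 0.17 at the transition state and C7-C10 with a bond order of 0.32. The ring remnant shows O1-C8 with a bond order of 1.65, C10-C3 with a bond order of 1.42 and C3-C8 with a bond order of 1.15. The leaving fragment has C7-O4 with a bond order of 2.44.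

I follow one atom along the path. The departing carbon appears as C7 with a charge of 0.48 e at the reactant end of the path, and then as C7 with a charge of 0.27 e at the transition state.

How far has each breaking bond come? O1-C7 has made 83% of its change in bond order. Beside it, C7-C10 has made 64% of its change in bond order. The forecast that C7-C10 would lead does not hold: O1-C7 is further along. The two breaking bonds have made 73% of their change in bond order on average. The blind forecast that the transition state would be central does not hold: the saddle point is late.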